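As drawn in `C[N@@+:1](c1cccc(C#N)c1)([CH2:6][C:2]#[CH:4])[O-:9]>>C[N:1](c1cccc(C#N)c1)[O:9][CH:4]=[C:2]=[CH2:6]`, C4-O9 forms. C6-N1 breaks.

What do the other atoms of the chain do? In the reactant, N1 carries a formal positive charge and O9, bonded to it, a formal negative one. N1 also holds a methyl group and an aryl ring with a cyano group. C6 is a methylene carbon between N1 and C2, and C2 is triply bonded to the terminal carbon C4. In the product, both formal charges are gone and O9 links N1 to C4. C2-C6 rises to a double bond. C4-C2 drops to a double bond. C4, C2 and C6 now make a chain with two double bonds.

As drawn, from left to right, this step is a [2,3] shift of propargylamine N-oxides to O-allenyl hydroxylamines.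

Where do the structures of this step come from? The saddle point and the minima on both sides were optimised at B3LYP-D3(BJ)/def2-SVP in the gas phase. Every other level named below is a single point on those geometries.

How high is the saddle point above the reactant, and how far does that number differ from level to level? Unless something else is named, an energy here is an electronic energy at B3LYP-D3(BJ)/def2-SVP in the gas phase and a barrier is counted from the reactant at its lowest located minimum.

Take the differences before the barriers. What does B3LYP-D3(BJ)/def2-TZVP do, where the basis set alone is new?

With B3LYP-D3(BJ)/def2-SVP as the reference, B3LYP-D3(BJ)/def2-TZVP//B3LYP-D3(BJ)/def2-SVP gives a barrier, counted from the reactant at its lowest located minimum, that is 1.4 kcal/mol higher, in electronic energy in the gas phase.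

And PBE0-D3(BJ)/def2-TZVP, with another functional on that basis set?

With B3LYP-D3(BJ)/def2-SVP as the reference, PBE0-D3(BJ)/def2-TZVP//B3LYP-D3(BJ)/def2-SVP gives a barrier, counted from the reactant at its lowest located minimum, that is 4.6 kcal/mol higher, in electronic energy in the gas phase.

What of ωB97X-D/6-311+G(d,p)?

With B3LYP-D3(BJ)/def2-SVP as the reference, ωB97X-D/6-311+G(d,p)//B3LYP-D3(BJ)/def2-SVP gives a barrier, counted from the reactant at its lowest located minimum, that is 8.4 kcal/mol higher, in electronic energy in the gas phase.

And ωB97X-D/def2-TZVP, where that functional has the basis set of the two levels before it?

With B3LYP-D3(BJ)/def2-SVP as the reference, ωB97X-D/def2-TZVP//B3LYP-D3(BJ)/def2-SVP gives a barrier, counted from the reactant at its lowest located minimum, that is 7.9 kcal/mol higher, in electronic energy in the gas phase.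

What, then, are the barriers themselves? The step has a 12.6 kcal/mol barrier above the reactant at its lowest located minimum, in electronic energy at B3LYP-D3(BJ)/def2-SVP in the gas phase. Next, in the same order of levels, stands a 14.0 kcal/mol barrier above the reactant at its lowest located minimum, in electronic energy at B3LYP-D3(BJ)/def2-TZVP//B3LYP-D3(BJ)/def2-SVP in the gas phase. Then comes a 17.2 kcal/mol barrier above the reactant at its lowest located minimum, in electronic energy at PBE0-D3(BJ)/def2-TZVP//B3LYP-D3(BJ)/def2-SVP in the gas phase. After that the calculation has a 21.0 kcal/mol barrier above the reactant at its lowest located minimum, in electronic energy at ωB97X-D/6-311+G(d,p)//B3LYP-D3(BJ)/def2-SVP in the gas phase. The series closes with a 20.5 kcal/mol barrier above the reactant at its lowest located minimum, in electronic energy at ωB97X-D/def2-TZVP//B3LYP-D3(BJ)/def2-SVP in the gas phase.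

Now the other end of the step: what separates the product from the reactant? The step has a reaction energy that comes to -26.6 kcal/mol between the reactant and the product, each at its lowest located minimum, in electronic energy at B3LYP-D3(BJ)/def2-SVP in the gas phase. Next stands a reaction energy that comes to -21.8 kcal/mol between the reactant and the product, each at its lowest located minimum, in electronic energy at B3LYP-D3(BJ)/def2-TZVP//B3LYP-D3(BJ)/def2-SVP in the gas phase. Then comes a reaction energy that comes to -22.0 kcal/mol between the reactant and the product, each at its lowest located minimum, in electronic energy at PBE0-D3(BJ)/def2-TZVP//B3LYP-D3(BJ)/def2-SVP in the gas phase. After that the calculation has a reaction energy that comes to -18.9 kcal/mol between the reactant and the product, each at its lowest located minimum, in electronic energy at ωB97X-D/6-311+G(d,p)//B3LYP-D3(BJ)/def2-SVP in the gas phase. The series closes with a reaction energy that comes to -21.1 kcal/mol between the reactant and the product, each at its lowest located minimum, in electronic energy at ωB97X-D/def2-TZVP//B3LYP-D3(BJ)/def2-SVP in the gas phase.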